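`C[C:3](C)([CH:6]=O)[NH:5][CH3:1]`

Take nothing on trust, and begin with what is drawn. C3 carries two methyl groups, the aldehyde carbon C6 and the nitrogen N5. N5 carries one hydrogen and the methyl carbon C1. C1 and C6 are joined only through N5 and C3. The reaction as drawn is `C[C:3](C)([CH:6]=O)[NH:5][CH3:1]>>C[C:3](C)=[NH:5].O=[CH:6][CH3:1]`. C1-C6 forms, C3-C6 and C1-N5 break, and C3-N5 rises to a double bond. The reacting atoms C1, N5, C3 and C6 make a ring of four atoms at the transition state. The methyl carbon C1 thus passes from N5 to C6.

From these structures the forecaster reasoned that a methyl group crossing four centres would be an awkward motion. It reasoned that the migrating carbon would have no lone pair or pi system to help, and it expected nothing in the molecule to relieve that. The forecaster judged that this transfer would set the barrier. The forecaster thought the lone pair on N5 would push into C3-N5 as C3-C6 loosened. That push should let C3-C6 change first, and C1 should swing across to C6 only once C3-C6 was largely gone. C1-N5 and C1-C6 were expected to change late and together. The path should then run in two stages through a single transition state. The forecaster concluded that the transition state should lie late, since the costly methyl transfer would come after the carbon-carbon bond had gone.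

Now to the calculation: unless something else is named, an energy here is an electronic energy at B3LYP-D3(BJ)/def2-SVP in the gas phase, and a barrier is counted from the minimum at the reactant end of the path. Bond orders are Wiberg bond orders in the IAO basis.

Take the three bonds around C1 and C6: how do C1-C6, C3-C6 and C1-N5 stand? At 51% of the stretch of the path in which the bonds change the electronic energy at B3LYP-D3(BJ)/def2-SVP in the gas phase is 92.1 kcal/mol above the minimum at the reactant end of the path, with C1-C6 at 1.97 Å (bond order 0.48), C3-C6 at 1.67 Å (0.68), C1-N5 at 2.25 Å (0.32). Where does the transition state lie? The transition state lies at 53% of the stretch of the path in which the bonds change. The blind forecast that the transition state would be late does not hold: the three forming and breaking bonds have made 51% of their change in bond order at the transition state, on average: by that measure (under 40% early, over 60% late) it is central; where it lies on the way, in per cent of the stretch, is another measure.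

How high is that transition state? The climb comes out as a barrier of 96.4 kcal/mol in electronic energy above the minimum at the reactant end of the path at ωB97M-V/def2-TZVP//B3LYP-D3(BJ)/def2-SVP in the gas phase. Beside it stands a barrier of 92.2 kcal/mol in electronic energy above the minimum at the reactant end of the path at B3LYP-D3(BJ)/def2-SVP in the gas phase. The blind forecast of 65.0 kcal/mol for the barrier in electronic energy above the minimum at the reactant end of the path at B3LYP-D3(BJ)/def2-SVP in the gas phase came out 27.2 kcal/mol too low.

Do C1-N5 and C3-C6 change in step, or one after the other? Along the path C3-C6 lags behind C1-N5. The forecast that C3-C6 would change before C1-N5 therefore does not hold. The blind forecast that the path would run in two stages does not hold: along the path the bonds change in one stage. On the sequence at C6, the forecast that C3-C6 would change before C1-C6 along the path has the numbers leaning against it: they put C1-C6 ahead, though not by enough on every measure for a firm call.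

What remains of C1-N5 and C3-C6 further along the path? At 76% of the stretch of the path in which the bonds change the electronic energy at B3LYP-D3(BJ)/def2-SVP in the gas phase is 63.8 kcal/mol above the minimum at the reactant end of the path, with C1-C6 at 1.72 Å (bond order 0.87), C3-C6 at 1.93 Å (0.26), C1-N5 at 2.31 Å (0.03). At 76% of that stretch the path is not yet at its end: the energy there lies 61.2 kcal/mol above the minimum at the product end of the path. The step has a 2.6 kcal/mol reaction energy in electronic energy between the minima at the two ends of the path at B3LYP-D3(BJ)/def2-SVP in the gas phase.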